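A: The forecaster could see the structures, the bonds that change, the level, the medium and what was asked. It could see no number of the calculation. The step as drawn is `C1CN(c2ccc(cc2)C)CCN1CCNc1[c:3](c(C)nn(c1=O)C)[CH:8]=[CH2:2].C[N:7]([CH2:9])C>>n1n(C)c(=O)c(NCCN2CCN(CC2)c2ccc(C)cc2)[c:3](c1C)[CH:8][CH2:2][CH2:9][N:7](C)C`.

B: Read the structures for me. What is bonded to what?

A: C9 is the radical carbon of the dimethylaminomethyl radical, and it is bonded to N7. C2 is the methylene end of the vinyl group on the substrate. C8 is the inner carbon of that group, and it is bonded to the ring carbon C3. That ring has six members, among them two adjacent nitrogens and a carbonyl carbon. One bond forms, C2-C9, and C2-C8 drops to a single bond. In the drawn product the unpaired electron stands on C8. What happens here is an addition of a carbon radical at the unsubstituted end of a vinyl arene.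

B: What did the forecaster make of the two partners?

A: The forecaster judged C9 a strongly electron-donating radical because of the lone pair on N7. The forecaster reasoned that the ring would act as an acceptor. It thought that polar charge transfer would help the approach.

B: And the transition state?

A: It expected a clearly exothermic addition, since a sigma bond would replace a pi bond. The transition state should therefore be early, and the forming C2-C9 bond should be long.

B: How did it get from there to a barrier?

A: The forecaster reasoned that the partners would have paid for their association before the count began. It thought that tightening into the more ordered transition state would add some free energy to a low electronic barrier. It concluded that these two parts would make up the barrier.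

B: What kind of calculation do we set against that?

A: The neural network potential OrbMol v2 supplied geometries and energies. The scale is gas-phase free energy (low modes treated after Grimme, 298 K, 1 atm), from the complex of the two partners.

B: How high is the barrier?

A: The computation shows a barrier that comes to 7.0 kcal/mol. The blind forecast of 6.0 kcal/mol for the barrier turned out 1.0 kcal/mol too low. The start is one located arrangement of the partners, in one conformer, which need not be the lowest.

B: And the energy of the whole step?

A: For the step as drawn there is a reaction energy that comes to -17.9 kcal/mol from start to end of the path.

B: Which bonds do we look at now?

A: Three neighbours of the new bond, in three pictures side by side. The optimised structures have C2-C8 of length 1.33 Å at the reactant end, C8-C3 at 1.48 Å in the path's first minimum and N7-C9 at 1.37 Å in the path's first minimum. Next come C2-C8 at 1.36 Å at the saddle, C8-C3 at 1.46 Å in the transition structure and N7-C9 at 1.36 Å at the saddle point. Then come C2-C8 at 1.49 Å at the path's product end, C8-C3 at 1.38 Å in the path's last minimum and N7-C9 at 1.45 Å at the path's product end.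

B: And the new bond itself?

A: The computation gives C2-C9 at 1.55 Å in the path's last minimum. Beside it stands C2-C9 at 2.37 Å at the transition state. The forecast of 2.36 Å for C2-C9 came out 0.01 Å too short. The potential stands in for ωB97M-V/def2-TZVPD.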